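Two molecules, four ways to join them. The diene `Cl[C:4]1=[CH:7]CC[CH:9]=[CH:6]1` carries its chlorine on C4; its diene ends are C7 and C9, with C6 standing between C4 and C9. The amide `NC(=O)[CH:8]=[CH2:3]` carries its amide group on C8, and C3 is its methylene end. C7 and C9 each need a new bond to the alkene, and the alkene offers C8 and C3. That is the fork. The two meta paths close C7-C8 and C9-C3. The two para paths close C7-C3 and C9-C8. Each pair comes in an endo and an exo form, and the products are named by path: `NC(=O)[C@H]1C[C@H]2C=C(Cl)[C@@H]1CC2` for endo meta, `NC(=O)[C@@H]1C[C@H]2CC[C@@H]1C=C2Cl` for endo para, `NC(=O)[C@@H]1C[C@H]2C=C(Cl)[C@@H]1CC2` for exo meta and `NC(=O)[C@H]1C[C@H]2CC[C@@H]1C=C2Cl` for exo para.

Whatever the name, the remaining changes are shared: C4-C6 rises to a double bond, C7-C4 and C6-C9 drop to single bonds, and C8-C3 drops to a single bond. Each product is a bicyclic skeleton in which C7 and C9 are linked by three two-carbon bridges: the old methylene pair, C4 with C6, and C8 with C3. In the meta products, C8 and its amide group are bonded to C7, the neighbour of the chlorine-bearing C4. In the para products, C8 is bonded to C9. At every transition state the reacting atoms form a ring of six atoms, and the amide carbonyl group is s-cis to the reacting C8-C3 double bond.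

What has to be known, then? How far has each new bond come at its transition state? What barrier does each path have? And can four such barriers be told apart at all?

Progress along a forming bond needs a measure. The bond orders are of Wiberg's kind, in the IAO basis, at B3LYP-D3(BJ)/def2-SVP.

Take one path at a time, beginning with endo meta. C7-C8 has covered 29% of the way to its product bond order at the transition state of the endo meta path, and C9-C3 has covered 40% of the way to its product bond order. On average the two forming bonds stand at 34% of their change in bond order. A height needs its convention stated before it means anything: unless something else is named, an energy here is an electronic energy at ωB97M-V/def2-TZVP on geometries from B3LYP-D3(BJ)/def2-SVP in the gas phase, and a barrier is counted from the separated molecules. This transition state comes with a barrier of 18.1 kcal/mol in electronic energy above the separated molecules at ωB97M-V/def2-TZVP//B3LYP-D3(BJ)/def2-SVP in the gas phase on the endo meta path.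

Swap the ends of the alkene and the same questions return. C7-C3 has covered 41% of the way to its product bond order at the transition state of the endo para path, and C9-C8 has covered 26% of the way to its product bond order. On average the two forming bonds stand at 34% of their change in bond order. This path has a barrier of 17.5 kcal/mol in electronic energy above the separated molecules at ωB97M-V/def2-TZVP//B3LYP-D3(BJ)/def2-SVP in the gas phase on the endo para path.

Now the exo form of the meta bonds. C7-C8 has covered 30% of the way to its product bond order at the transition state of the exo meta path, and C9-C3 has covered 40% of the way to its product bond order. On average the two forming bonds stand at 35% of their change in bond order. The calculation assigns it a barrier of 17.1 kcal/mol in electronic energy above the separated molecules at ωB97M-V/def2-TZVP//B3LYP-D3(BJ)/def2-SVP in the gas phase on the exo meta path.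

The exo form of the para bonds remains. C7-C3 has covered 43% of the way to its product bond order at the transition state of the exo para path, and C9-C8 has covered 27% of the way to its product bond order. On average the two forming bonds stand at 35% of their change in bond order. Here the path shows a barrier of 16.6 kcal/mol in electronic energy above the separated molecules at ωB97M-V/def2-TZVP//B3LYP-D3(BJ)/def2-SVP in the gas phase on the exo para path.

Can these four heights be ranked? Across the series the calculation spans a range of 1.5 kcal/mol between the lowest and the highest value of the barrier in electronic energy above the separated molecules at ωB97M-V/def2-TZVP//B3LYP-D3(BJ)/def2-SVP in the gas phase in the series. Within the meta pair, the barrier in electronic energy above the separated molecules at ωB97M-V/def2-TZVP//B3LYP-D3(BJ)/def2-SVP in the gas phase on the exo meta path, 17.1 kcal/mol, and that on the endo meta path, 18.1 kcal/mol, are about the same. Within the para pair, the barrier in electronic energy above the separated molecules at ωB97M-V/def2-TZVP//B3LYP-D3(BJ)/def2-SVP in the gas phase on the endo para path, 17.5 kcal/mol, and that on the exo para path, 16.6 kcal/mol, are about the same. The two exo paths need asking about directly: the barrier in electronic energy above the separated molecules at ωB97M-V/def2-TZVP//B3LYP-D3(BJ)/def2-SVP in the gas phase of the exo para path and that of the exo meta path lie 0.5 kcal/mol apart, which counts as about the same. The exo para path and the exo meta path lie too close to name a winner.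

What, then, can be said of the transition states themselves? Where does each stand on its way from the separated molecules to the product? The transition state is early in all four paths. How evenly do the two new bonds share the change? In rising order of the synchronicity at the transition state: the endo para path, 0.77, and the exo para path, 0.77, about the same; the endo meta path, 0.84, and the exo meta path, 0.85, about the same. And on the para paths, which of the two new bonds has come further? At the transition state of the endo para path, C7-C3 is further along than C9-C8, and at the transition state of the exo para path, C7-C3 is further along than C9-C8.

One question is left, and it concerns the product side of each path. What does each reaction release in the end? In rising order of the reaction energy in electronic energy between the separate, relaxed molecules of the two sides at ωB97M-V/def2-TZVP//B3LYP-D3(BJ)/def2-SVP in the gas phase: the exo meta path, -40.2 kcal/mol, and the exo para path, -40.2 kcal/mol, and the endo meta path, -39.5 kcal/mol, and the endo para path, -39.5 kcal/mol, about the same.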